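Which groups sit on the reacting atoms of `COC(=O)[C@@H]1[C@@H](OC)[C@H:4]2[N:9]=[N:6][C@:3]1(C)[N:7]=[N:5]2>>COC(=O)[C@@H]1[C@@H](OC)[CH:4]=[N:9][N:6]=[C:3]1C.[N:5]#[N:7]`, and which stand next to them? As drawn, from left to right, this step is a retro-Diels-Alder loss of dinitrogen from the bicyclic adduct of an azine and an alkene.

C3 and C4 are the two bridgeheads of the reactant. C3 carries a methyl group and C4 carries a hydrogen. Next to C3 stands a ring carbon with a methyl ester group and a hydrogen. Next to C4 stands a ring carbon with a methoxy group and a hydrogen. These two substituted carbons are bonded to each other and make up the carbon bridge between C3 and C4.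

What else joins the bridgeheads? Two further bridges of two atoms each, and each of them is a nitrogen-nitrogen double bond. In one bridge, N6 sits on C3 and N9 sits on C4. In the other, N7 sits on C3 and N5 sits on C4.

Which bonds are lost? As drawn, C3-N7 and N5-C4 are the two bonds that break. This frees the N7-N5 bridge, which leaves as dinitrogen with a triple bond between its two atoms.

What is new in the larger product? It is a single ring of six atoms, in which C3-N6 rises to a double bond, C4-N9 rises to a double bond and N9-N6 drops to a single bond. C3 now bears the methyl group, and C4 bears its hydrogen, each as a carbon with three neighbours.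

Barriers from the reactant at its lowest located minimum, in electronic energy, in the gas phase, on geometries optimised at B3LYP-D3(BJ)/def2-SVP. 9.4 kcal/mol at B3LYP-D3(BJ)/def2-SVP, 8.1 kcal/mol at B3LYP-D3(BJ)/def2-TZVP: this step's barrier moves by -1.3 kcal/mol between the two. That move has a median of -1.3 kcal/mol in its class (376 steps computed alike) and runs from -1.5 kcal/mol to -1.1 kcal/mol in eight of ten: this step lies inside that span. Add the class's median to a barrier at B3LYP-D3(BJ)/def2-SVP: in eight of ten or more of these steps the sum lay within 0.2 kcal/mol of the barrier at B3LYP-D3(BJ)/def2-TZVP; on a next step of the class allow for as much. If nothing is added, this step's barrier at B3LYP-D3(BJ)/def2-SVP is 1.3 kcal/mol off the one at B3LYP-D3(BJ)/def2-TZVP; adding the median gives 8.1 kcal/mol and leaves 0.0 kcal/mol: within the allowance. This step belongs to the 376 steps counted.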